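`[CH:5]#[N+:2][NH-:4].FC(F)(F)[C:8]#[N:3]`

What happens to the barrier and to the transition state of this ring-forming step when the trifluoromethyl group on C8 of the nitrile is exchanged for a 1,3-dioxolan-2-yl group?

Both reactions start from the same molecule, `[CH:5]#[N+:2][NH-:4]`, and in both its ends N4 and C5 meet the triple bond C8-N3 of a nitrile. The trifluoromethyl member is drawn as `[CH:5]#[N+:2][NH-:4].FC(F)(F)[C:8]#[N:3]>>FC(F)(F)[c:8]1[nH:4][n:2][cH:5][n:3]1`, and the 1,3-dioxolan-2-yl member as `[CH:5]#[N+:2][NH-:4].C1COC([C:8]#[N:3])O1>>C1COC([c:8]2[nH:4][n:2][cH:5][n:3]2)O1`. In each, the bonds C5-N3 and N4-C8 form, and the atoms C5, N2, N4, C8 and N3 end up in a five-membered ring.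

The one difference is the group on C8. That group therefore sits directly on a reacting atom, the carbon that takes on the new bond to N4, and one atom away from N3, the nitrogen that takes on the new bond to C5. Three questions are open. In which direction does the barrier move, and by how much? What happens to N4-C8 at the transition state? And what happens to C5-N3, one atom further from the group?

What follows is electronic energy at ωB97M-V/def2-TZVP on geometries from B3LYP-D3(BJ)/def2-SVP in the gas phase wherever nothing else is named, with each barrier counted from the separated molecules. In the calculation, from the trifluoromethyl member to the 1,3-dioxolan-2-yl member the barrier in electronic energy above the separated molecules at ωB97M-V/def2-TZVP//B3LYP-D3(BJ)/def2-SVP in the gas phase goes up by 3.4 kcal/mol, from 3.6 kcal/mol to 7.0 kcal/mol.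

Now the transition state of each member, where the reacting atoms form a ring of five atoms. The group stands on C8. The next bond to ask about is N4-C8, which ends on that carbon. N4-C8 at the transition state of the trifluoromethyl member, 2.13 Å, is shorter than that bond at the transition state of the 1,3-dioxolan-2-yl member, 2.20 Å. Then comes C5-N3, at the other end of the nitrile: C5-N3 at the transition state of the 1,3-dioxolan-2-yl member, 2.21 Å, is shorter than that bond at the transition state of the trifluoromethyl member, 2.32 Å. Set against each other inside one structure, C5-N3 at the transition state of the trifluoromethyl member, 2.32 Å, is longer than N4-C8, 2.13 Å, while C5-N3 at the transition state of the 1,3-dioxolan-2-yl member, 2.21 Å, and N4-C8, 2.20 Å, are about the same.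

Distances are one measure of progress, and bond orders are another. By bond order is meant the Wiberg bond order in the IAO basis, at B3LYP-D3(BJ)/def2-SVP. How far has each new bond come by that measure? N4-C8 and C5-N3 are about equally far along at the transition state of the trifluoromethyl member, and at the transition state of the 1,3-dioxolan-2-yl member, N4-C8 and C5-N3 are about equally far along. The two members are about the same in the share of its change in bond order that C5-N3 has made and the share of its change in bond order that N4-C8 has made, all at the transition state. As for the place of the saddle point along the path, the transition state is early in both members.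

The step ends in the ring product, and the reaction energy in electronic energy between the separate, relaxed molecules of the two sides at ωB97M-V/def2-TZVP//B3LYP-D3(BJ)/def2-SVP in the gas phase for the 1,3-dioxolan-2-yl member, -87.4 kcal/mol, is higher than that for the trifluoromethyl member, -92.4 kcal/mol. The geometry calculation has barriers of its own: the barrier in electronic energy above the separated molecules at B3LYP-D3(BJ)/def2-SVP in the gas phase for the 1,3-dioxolan-2-yl member, 4.2 kcal/mol, is higher than that for the trifluoromethyl member, 1.0 kcal/mol.

Does the N4-C8 distance at the transition state go along with the barrier in this pair?

In this pair the lower barrier in electronic energy above the separated molecules at ωB97M-V/def2-TZVP//B3LYP-D3(BJ)/def2-SVP in the gas phase goes with the shorter N4-C8 distance at the transition state.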